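How far along its path does the saddle point of `[BH3-:3][NH3+:6].FC(F)[CH:1]=[O:8]>>[BH2:3][NH2:6].FC(F)[CH2:1][OH:8]` lie, and where does that put this step among steps of its kind?

Start with the bonds that have to be made and broken. H6-O8 and H3-C1 are the two new bonds, and H6-N6 and B3-H3 are the two that break. The atoms that change partners are two hydrogens, H3 and H6. Now read the two molecules that carry them.

One partner is `[BH3-:3][NH3+:6]`. Boron B3 and nitrogen N6 are joined by a single bond. B3 carries three hydrogens and a formal negative charge, and N6 carries three hydrogens and a formal positive charge. H3 is one of the hydrogens on B3, and H6 is one of those on N6. The other partner is `FC(F)[CH:1]=[O:8]`, an aldehyde. Its C1 is double-bonded to O8, carries one hydrogen, and is joined to a carbon bearing two fluorines and one hydrogen. As drawn, from left to right, this step is a transfer of two hydrogens from an amine borane to a carbonyl group.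

Take the carbonyl end. H3 passes from B3 to C1, and C1 then holds two hydrogens, the difluoromethyl group and O8. H6 passes from N6 to O8, which becomes the oxygen of a hydroxyl group. C1-O8 drops to a single bond, so the aldehyde has become the alcohol `[OH:8][CH2:1]C(F)F`. The two fluorines stay on the carbon next to C1, and no bond to fluorine stands among those that change. On the other side, B3 and N6 each keep two hydrogens and stay joined to each other in `BN`, drawn with no formal charges.

Note what the reacting atoms carry. Boron and nitrogen bear hydrogens and nothing else besides each other. C1 bears its one hydrogen and the difluoromethyl group, and O8 is bonded to C1 alone until H6 arrives. A path was followed from the saddle point down to both ends, and along it each of the four bonds can be placed.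

A bond's progress is the share made of its change in Wiberg bond order from end to end of the path; the energies, electronic, in the gas phase, at B3LYP-D3(BJ)/def2-SVP, count from the complex of the two partners. 2.6 kcal/mol is the barrier, -28.3 kcal/mol the reaction energy. At the saddle point H6-O8 measures 1.47 Å (bond order 0.22), H3-C1 measures 1.43 Å (bond order 0.38), H6-N6 measures 1.10 Å (bond order 0.67) and B3-H3 measures 1.35 Å (bond order 0.55). At the saddle point the four forming and breaking bonds have come 31% of their way on the mean; its class, 97 steps computed alike, has a median of 38%, with eight of ten from 35% to 41%: this step lies under the lower end of that span. Of these steps the half with a reaction energy of -15.3 kcal/mol or under has its saddle points at a median of 38%, the other half at 39%: within a point of each other: in this class the two halves do not part; this step is of the more downhill half. From class to class: of the 87 classes computed alike, the third whose median reaction energies are the most downhill (-107.9 kcal/mol to -31.5 kcal/mol) has its classes' saddle points at a median of 27%, the middle third 39%, the third at the uphill end (-9.5 kcal/mol to +39.7 kcal/mol) 51%; this step's class, at -15.3 kcal/mol, is of the middle third; for related steps textbooks know this direction, the more downhill the earlier the saddle point, as the Hammond postulate. On a next step of this step's class allow for 3 points to either side of the class's median: eight of ten or more of its steps lie within that.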